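Let us put the step on the board: `N#C[C:6](=[CH2:7])[CH-:9][N+:2]#[C:8]c1cccc(Cl)c1>>N#C[C:6]1=[CH:9][N:2]=[C:8](c2cccc(Cl)c2)[CH2:7]1`.

We read the left side atom by atom. The cyano group sits on C6, and C6 carries a double bond to the methylene end, C7. C6 is also joined to C9, a carbon with one hydrogen and the formal negative charge. Next to C9 stands N2 with the formal positive charge, and N2 is triple-bonded to C8. C8 in turn bears the chlorophenyl group. So the chain runs C7, C6, C9, N2, C8, and its two ends are the methylene carbon and the carbon that holds the aryl ring.

The step drawn here, read from left to right, is a 1,5-electrocyclisation of a C-vinyl nitrile ylide.

What has to change on the way to the right side? C8-C7 forms and closes a ring of five atoms. C6-C7 drops to a single bond, and C9-C6 rises to a double bond. C8-N2 is drawn triple on the left and double on the right. The right side is drawn with no formal charges.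

We need our terms in place for the saddle point. By bond order is meant the Wiberg bond order in the IAO basis, by charge the IAO charge, at B3LYP-D3(BJ)/def2-SVP.

Now the open questions. How far apart are C8 and C7 at the saddle point? How much of the new bond exists there, and where do the neighbouring bonds stand? Does either end of the chain take on charge as the two ends meet? Does anything interrupt the path?

The transition state has C8-C7 measuring 2.46 Å at the transition state, and the product has C8-C7 measuring 1.51 Å at the product end of the path. The saddle point shows a C8-C7 bond order of 0.32 at the transition state, and C8-C7 has made 24% of its change in bond order. Along the chain, the same structure has a C9-C6 bond order of 1.27, a C6-C7 bond order of 1.50 and a C9-N2 bond order of 1.42. Between C8 and N2 we find a C8-N2 bond order of 1.87. This is an early transition state.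

Now the charges at the two ends of the chain. The aryl-bearing carbon has -0.02 e on C8 at the reactant end of the path and 0.05 e on C8 at the transition state. The methylene carbon has -0.28 e on C7 at the reactant end of the path and -0.31 e on C7 at the transition state. As for the course of the step, the path has a single stage.

How high is the climb, and where does the step end? The level is PBE0-D3(BJ)/def2-SVP//B3LYP-D3(BJ)/def2-SVP in the gas phase, the energies are given in free energy (harmonic, 1 M) and a barrier is counted from the reactant at its lowest located minimum, unless something else is named. The step faces a barrier of 11.5 kcal/mol in free energy (harmonic, 1 M) above the reactant at its lowest located minimum at PBE0-D3(BJ)/def2-SVP//B3LYP-D3(BJ)/def2-SVP in the gas phase. It ends with a reaction energy of -48.9 kcal/mol in free energy (harmonic, 1 M) between the reactant and the product, each at its lowest located minimum at PBE0-D3(BJ)/def2-SVP//B3LYP-D3(BJ)/def2-SVP in the gas phase.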